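`CCC[C@@H](C)[CH:2]=[O+:7][BH3-:9]`

Start with what sits on the reacting atoms. C2 carries one hydrogen, a double bond to O7 and an alkyl chain whose first carbon is a stereocentre. O7 bears a formal positive charge, and B9, joined to it, bears a formal negative charge and three hydrogens, one of them named H9. Here is the step as drawn: `CCC[C@@H](C)[CH:2]=[O+:7][BH3-:9]>>CCC[C@@H](C)[CH2:2][O:7][BH2:9]`.

The step drawn here, read from left to right, is a hydride shift from boron to carbon in the Lewis adduct of a borane and a carbonyl compound.

Read the changes off the drawing: H9-C2 forms, B9-H9 breaks, and C2-O7 drops to a single bond.

What would you expect from the structures alone? The forecaster pictured a cyclic arrangement of C2, O7, B9 and H9 and thought it would be costly. It reasoned that three features should still keep the climb in check: the hydrogen on the anionic boron should be very hydridic, C2 should be an activated aldehyde carbon bearing one alkyl group, and the oxygen-boron bond should strengthen as negative charge shifts toward oxygen. The forecaster judged that the alkyl group at the stereocentre should slow the transfer only slightly. The forecaster concluded that the whole step should be downhill. It reasoned that a strong carbon-hydrogen bond and a strong boron-oxygen bond should replace a weaker boron-hydrogen bond and the pi part of the carbon-oxygen double bond. It argued that the neutral product should also be free of the charge separation of the adduct.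

So how high is the barrier? Energies are given in electronic energy at ωB97M-V/def2-TZVP//B3LYP-D3(BJ)/def2-SVP in the gas phase, unless something else is named, and a barrier is counted from the reactant at its lowest located minimum. The calculation arrives at a barrier in electronic energy above the reactant at its lowest located minimum at ωB97M-V/def2-TZVP//B3LYP-D3(BJ)/def2-SVP in the gas phase that comes to 13.9 kcal/mol. The blind forecast of 14.0 kcal/mol for the barrier in electronic energy above the reactant at its lowest located minimum at ωB97M-V/def2-TZVP//B3LYP-D3(BJ)/def2-SVP in the gas phase lies 0.1 kcal/mol over the calculated value and counts as a hit.

Now walk through the kinds of energy. Zero-point energy is the vibrational energy that a molecule keeps even at absolute zero. With that term included, you have a barrier in electronic energy with zero-point energy above the reactant at its lowest located minimum at ωB97M-V/def2-TZVP//B3LYP-D3(BJ)/def2-SVP in the gas phase that comes to 12.9 kcal/mol. Enthalpy comes next, with a barrier in enthalpy above the reactant at its lowest located minimum at ωB97M-V/def2-TZVP//B3LYP-D3(BJ)/def2-SVP in the gas phase that comes to 12.5 kcal/mol. For free energy, you find a barrier in free energy (harmonic, 1 atm) above the reactant at its lowest located minimum at ωB97M-V/def2-TZVP//B3LYP-D3(BJ)/def2-SVP in the gas phase that comes to 13.4 kcal/mol. Treat the low modes differently and you reach a barrier in free energy (low modes after Grimme, 1 atm) above the reactant at its lowest located minimum at ωB97M-V/def2-TZVP//B3LYP-D3(BJ)/def2-SVP in the gas phase that comes to 13.3 kcal/mol. What about the standard state? The harmonic treatment gives a barrier in free energy (harmonic, 1 M) above the reactant at its lowest located minimum at ωB97M-V/def2-TZVP//B3LYP-D3(BJ)/def2-SVP in the gas phase that comes to 13.4 kcal/mol. The treatment of the low modes gives a barrier in free energy (low modes after Grimme, 1 M) above the reactant at its lowest located minimum at ωB97M-V/def2-TZVP//B3LYP-D3(BJ)/def2-SVP in the gas phase that comes to 13.3 kcal/mol.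

From where else can you count? The minimum at the reactant end of the path is a starting point of its own, and from there you get a barrier in electronic energy above the minimum at the reactant end of the path at ωB97M-V/def2-TZVP//B3LYP-D3(BJ)/def2-SVP in the gas phase that comes to 13.4 kcal/mol.

Where does the step lead? The path ends with a reaction energy of -37.0 kcal/mol in electronic energy between the minima at the two ends of the path at B3LYP-D3(BJ)/def2-SVP in the gas phase. The calculation puts a reaction energy of -37.5 kcal/mol in electronic energy between the minima at the two ends of the path at ωB97M-V/def2-TZVP//B3LYP-D3(BJ)/def2-SVP in the gas phase. You also have a reaction energy of -37.0 kcal/mol in electronic energy between the separate, relaxed molecules of the two sides at ωB97M-V/def2-TZVP//B3LYP-D3(BJ)/def2-SVP in the gas phase. The blind forecast of -35.0 kcal/mol for the reaction energy in electronic energy between the separate, relaxed molecules of the two sides at ωB97M-V/def2-TZVP//B3LYP-D3(BJ)/def2-SVP in the gas phase lies 2.0 kcal/mol over the calculated value and counts as a hit.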